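`[CH:6]#[N+:2][O-:9].COC(=O)[C:4](F)=[CH2:7]`

Look with me at the ring of atoms in which the bonds change: C6, N2, O9, C4 and C7. At the saddle point these five reacting atoms form a ring, with the ester carbonyl group s-cis to the reacting double bond beside it. Where do they come from? Three of them, C6, N2 and O9, are the chain of `[CH:6]#[N+:2][O-:9]`, with a positive formal charge on N2 and a negative one on O9. The other two, C4 and C7, are the alkene carbons of `COC(=O)[C:4](F)=[CH2:7]`. C4 carries the fluorine and the methyl ester group, and C7 is the methylene end.

Which bonds must change on the way to `COC(=O)[C@:4]1(F)[O:9][N:2]=[CH:6][CH2:7]1`? C6-C7 forms and O9-C4 forms. C6-N2 drops to a double bond, and C7-C4 drops to a single bond.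

Now the bookkeeping, and please note it down: energies are given in electronic energy at B3LYP-D3(BJ)/def2-SVP in the gas phase, unless something else is named, and a barrier is counted from the separated molecules. The saddle point and the minima on both sides were optimised at that level, and each of the other two levels is a single point on those structures.

So you have two open questions. What does the change of level do to the barrier of this step? And how high is the barrier at each level?

Take the shifts to begin with. For the one level, in electronic energy in the gas phase, the change from B3LYP-D3(BJ)/def2-SVP to M06-2X/6-311+G(d,p)//B3LYP-D3(BJ)/def2-SVP raises the barrier, counted from the separated molecules, by 5.4 kcal/mol. For the other level, in electronic energy in the gas phase, the change from B3LYP-D3(BJ)/def2-SVP to ωB97X-D/def2-SVP//B3LYP-D3(BJ)/def2-SVP raises the barrier, counted from the separated molecules, by 4.0 kcal/mol.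

Then the reaction energies, in the same order of levels. The geometry's own level yields a -46.6 kcal/mol reaction energy in electronic energy between the separate, relaxed molecules of the two sides at B3LYP-D3(BJ)/def2-SVP in the gas phase. Next you have a -52.6 kcal/mol reaction energy in electronic energy between the separate, relaxed molecules of the two sides at M06-2X/6-311+G(d,p)//B3LYP-D3(BJ)/def2-SVP in the gas phase. Beside these stands a -52.8 kcal/mol reaction energy in electronic energy between the separate, relaxed molecules of the two sides at ωB97X-D/def2-SVP//B3LYP-D3(BJ)/def2-SVP in the gas phase.

And the barriers themselves? Write the three side by side in your notes: the barrier in electronic energy above the separated molecules in the gas phase, always with the saddle point and the minima on both sides as optimised at B3LYP-D3(BJ)/def2-SVP, comes to 7.7 kcal/mol at B3LYP-D3(BJ)/def2-SVP, 13.2 kcal/mol at M06-2X/6-311+G(d,p) and 11.7 kcal/mol at ωB97X-D/def2-SVP.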